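What was the forecaster's first thought on seeing `C/[N:9]=[C:1](C)\[C:5](N)=[CH:4]\O` next to `C[C:1]1=[C:5](N)[CH:4](O)[N:9]1C`? The forecaster pictured a four-electron ring closure of the chain that runs from N9 over C1 and C5 to C4. You can follow that on the drawn structures yourself. C4-N9 forms, and the reacting atoms make a ring of four atoms. C1-N9 drops to a single bond, C5-C4 drops to a single bond, and C5-C1 rises to a double bond. C4 bears the hydroxy group, C5 the amino group, and C1 and N9 each bear a methyl group.

How did the reasoning go on from there? The forecaster reasoned that closing such a small ring is the reverse of a much easier ring opening, so the step should cost energy overall. It thought that the price of the small ring would be paid largely at the transition state already, so the transition state should lie late and look like the ring. The two ends of the chain were expected to twist a good deal before the new bond develops. The hydroxy and amino groups were expected to ease the climb somewhat, but the forecaster reasoned that the cost of the ring itself would set the barrier. For a late transition state the forecaster expected the C4-N9 distance to be already short.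

Now you turn to the calculation, and you start with the geometry. On the course of the path, the path runs in one stage. The saddle point shows C4-N9 at 2.12 Å at the transition state, and the closed ring has C4-N9 at 1.52 Å at the product end of the path.

How far has the bonding moved at that point? A word on definitions: charges are IAO charges and bond orders are Wiberg bond orders in the IAO basis, at B3LYP-D3(BJ)/def2-SVP. The calculation gives a bond order of 0.49 for C4-N9 at the transition state, and C4-N9 has covered 51% of the way to its product bond order. Along the rest of the chain it gives a bond order of 1.28 for C1-N9, a bond order of 1.48 for C5-C1 and a bond order of 1.21 for C5-C4. For the two ends at the start the calculation finds a charge of -0.01 e on C4 at the reactant end of the path and a charge of -0.29 e on N9. At the saddle point it finds a charge of 0.08 e on C4 at the transition state and a charge of -0.34 e on N9.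

How high is the climb? For the energies, the level is ωB97M-V/def2-TZVP//B3LYP-D3(BJ)/def2-SVP in the gas phase and the energies are given in electronic energy, unless something else is named; a barrier is counted from the minimum at the reactant end of the path. According to the calculation, the same saddle point gives a barrier in electronic energy above the minimum at the reactant end of the path in the gas phase of 44.5 kcal/mol at B3LYP-D3(BJ)/def2-SVP, 48.0 kcal/mol at M06-2X/def2-TZVP and 46.0 kcal/mol at ωB97M-V/def2-TZVP. For the whole step the calculation gives a reaction energy of 12.9 kcal/mol in electronic energy between the minima at the two ends of the path at ωB97M-V/def2-TZVP//B3LYP-D3(BJ)/def2-SVP in the gas phase.

Now take the guesses one at a time. On the distance: the blind forecast of 2.05 Å for C4-N9 at the transition state came out 0.07 Å too short, which counts as a hit. On the place of the saddle point along the path: the blind forecast that the transition state would be late does not hold: the transition state is central. On the height: the blind forecast of 37.0 kcal/mol for the barrier in electronic energy above the minimum at the reactant end of the path at ωB97M-V/def2-TZVP//B3LYP-D3(BJ)/def2-SVP in the gas phase came out 9.0 kcal/mol too low.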